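`COc1ccc([N:4]=[N+:6]=[N-:3])cc1.N#C[C:7](C#N)=[CH2:9]`

Two new bonds have to be made here, N4-C9 and N3-C7, and the reaction as drawn shows both: `COc1ccc([N:4]=[N+:6]=[N-:3])cc1.N#C[C:7](C#N)=[CH2:9]>>COc1ccc([N:4]2[N:6]=[N:3][C:7](C#N)(C#N)[CH2:9]2)cc1`. On the left stand two molecules, the azide `COc1ccc([N:4]=[N+:6]=[N-:3])cc1` and the alkene `[CH2:9]=[C:7](C#N)C#N`. The azide is a chain of three nitrogens, N4, N6 and N3. N4 is the one bonded to the benzene ring, and that ring carries a methoxy group at the para position. N6 sits in the middle of the chain and bears the formal plus charge. N3 is the terminal nitrogen and bears the formal minus charge. In the alkene, C9 is the methylene end and C7 is the carbon that bears both cyano groups, and the two are joined by a double bond. The new connections are therefore fixed by the drawing: N4 goes to C9, and N3 goes to C7.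

No bond is drawn as breaking. C9-C7 and N4-N6 each drop to a single bond, while N6-N3 is drawn as a double bond on both sides of the arrow. The product `COc1ccc(N2CC(C#N)(C#N)N=N2)cc1` has a new five-membered ring, made of three nitrogens and two carbons, with the benzene ring on one of the nitrogens and both cyano groups on one carbon.

As drawn, from left to right, this step is a 1,3-dipolar cycloaddition of an azide to an alkene.

What the drawing leaves open is how high the climb is and where the transition state sits on the path. In what follows, by bond order is meant the Wiberg bond order in the IAO basis. Energies are given in electronic energy at B3LYP-D3(BJ)/def2-SVP in the gas phase and a barrier is counted from the complex of the two partners, unless something else is named.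

Take N4-C9 and N3-C7: the point at 1% of the stretch of the path in which the bonds change has an electronic energy at B3LYP-D3(BJ)/def2-SVP in the gas phase of 5.8 kcal/mol above the complex of the two partners, with 2.45 Å for N4-C9 (bond order 0.09), 2.84 Å for N3-C7 (0.03).

Where does the transition state lie? 45% of the stretch of the path in which the bonds change lies before the transition state.

How far have the two forming bonds come by then? The two forming bonds have made 37% of their change in bond order at the transition state, on average: by that measure (under 40% early, over 60% late) it is early; where it lies on the way, in per cent of the stretch, is another measure.

How high is the climb to that transition state? The calculation gives a barrier that comes to 16.5 kcal/mol above the complex of the two partners, in electronic energy at B3LYP-D3(BJ)/def2-SVP in the gas phase. Beside it stands a barrier that comes to 19.2 kcal/mol above the complex of the two partners, in electronic energy at ωB97M-V/def2-TZVP//B3LYP-D3(BJ)/def2-SVP in the gas phase.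

The path has a single stage.

Then look again at N4-C9 and N3-C7: the point at 98% of the stretch of the path in which the bonds change has an electronic energy at B3LYP-D3(BJ)/def2-SVP in the gas phase of 4.5 kcal/mol below the complex of the two partners, with 1.49 Å for N4-C9 (bond order 0.94), 1.66 Å for N3-C7 (0.82). The path goes on beyond the point at 98% of that stretch: the energy there is still 5.3 kcal/mol above the minimum at the product end of the path. The computed step has a reaction energy of -9.8 kcal/mol between the minima at the two ends of the path, in electronic energy at B3LYP-D3(BJ)/def2-SVP in the gas phase.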